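`CC(C)[C:4]1=[CH:8][C@@H:3]2[CH2:2][CH2:11][C@H:6]1[C:9](C#N)=[C:5]2C#N`

C3 and C6 are the bridgehead carbons of the bicyclic frame. C3 is bonded to C8 and to C5, and C5 bears a cyano group. C6 is bonded to C4, which bears the isopropyl group, and to C9, which bears the second cyano group. C2 and C11 are methylene carbons, and they form the saturated bridge between C3 and C6. The reaction as drawn is `CC(C)[C:4]1=[CH:8][C@@H:3]2[CH2:2][CH2:11][C@H:6]1[C:9](C#N)=[C:5]2C#N>>CC(C)[c:4]1[cH:8][cH:3][c:5](C#N)[c:9](C#N)[cH:6]1.[CH2:2]=[CH2:11]`. The step drawn here, read from left to right, is a retro-Diels-Alder loss of an alkene from a bicyclooctadiene to an arene. Two bonds break, C3-C2 and C6-C11, and C11-C2 rises to a double bond, so the bridge leaves as ethylene and the six remaining ring carbons end up as the arene.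

The forecaster reasoned that the step would trade two sigma bonds for the new ring of conjugated double bonds and one new pi bond. It reasoned that splitting into two fragments would bring a further gain. The forecaster expected a clearly exothermic change in electronic energy. The forecaster argued that the two cyano groups should lend stabilization to the forming ring, and that they should lower the barrier relative to an unsubstituted case. Ethylene as the departing fragment should bring no extra stabilization to hold the barrier down.

How high is the climb to the saddle point? Barriers are counted from the reactant at its lowest located minimum; unless something else is named they are given in electronic energy, in the gas phase, at ωB97M-V/def2-TZVP//B3LYP-D3(BJ)/def2-SVP. The calculation places there a barrier in electronic energy above the reactant at its lowest located minimum at ωB97M-V/def2-TZVP//B3LYP-D3(BJ)/def2-SVP in the gas phase that comes to 37.4 kcal/mol. The blind forecast of 35.0 kcal/mol for the barrier in electronic energy above the reactant at its lowest located minimum at ωB97M-V/def2-TZVP//B3LYP-D3(BJ)/def2-SVP in the gas phase came out 2.4 kcal/mol too low.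

The kinds of energy now come in turn. The first correction brings a barrier in electronic energy with zero-point energy above the reactant at its lowest located minimum at ωB97M-V/def2-TZVP//B3LYP-D3(BJ)/def2-SVP in the gas phase that comes to 34.4 kcal/mol. Then comes a barrier in enthalpy above the reactant at its lowest located minimum at ωB97M-V/def2-TZVP//B3LYP-D3(BJ)/def2-SVP in the gas phase that comes to 34.8 kcal/mol. The next stage of the count stands at a barrier in free energy (harmonic, 1 atm) above the reactant at its lowest located minimum at ωB97M-V/def2-TZVP//B3LYP-D3(BJ)/def2-SVP in the gas phase that comes to 34.1 kcal/mol. Going from electronic energy to free energy (harmonic, 1 atm) at B3LYP-D3(BJ)/def2-SVP in the gas phase lowers the barrier, counted from the reactant at its lowest located minimum, by 3.3 kcal/mol. The treatment of the low modes gives a barrier in free energy (low modes after Grimme, 1 atm) above the reactant at its lowest located minimum at ωB97M-V/def2-TZVP//B3LYP-D3(BJ)/def2-SVP in the gas phase that comes to 34.1 kcal/mol. The standard state of a free energy is the reference condition of each species: a fixed pressure for a gas, a fixed concentration for a dissolved species. The change of standard state gives a barrier in free energy (harmonic, 1 M) above the reactant at its lowest located minimum at ωB97M-V/def2-TZVP//B3LYP-D3(BJ)/def2-SVP in the gas phase that comes to 34.1 kcal/mol, and both changes at once give a barrier in free energy (low modes after Grimme, 1 M) above the reactant at its lowest located minimum at ωB97M-V/def2-TZVP//B3LYP-D3(BJ)/def2-SVP in the gas phase that comes to 34.1 kcal/mol.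

The zero of the count can move as well. A second starting point gives a barrier in electronic energy above the minimum at the reactant end of the path at ωB97M-V/def2-TZVP//B3LYP-D3(BJ)/def2-SVP in the gas phase that comes to 37.2 kcal/mol.

What remains is where the step leads. The path ends with a reaction energy of 3.5 kcal/mol in electronic energy between the minima at the two ends of the path at ωB97M-V/def2-TZVP//B3LYP-D3(BJ)/def2-SVP in the gas phase. The same two minima show a reaction energy of -0.1 kcal/mol in electronic energy between the minima at the two ends of the path at B3LYP-D3(BJ)/def2-SVP in the gas phase. The two sides also show a reaction energy of 7.1 kcal/mol in electronic energy between the separate, relaxed molecules of the two sides at ωB97M-V/def2-TZVP//B3LYP-D3(BJ)/def2-SVP in the gas phase. The blind forecast of -24.0 kcal/mol for the reaction energy in electronic energy between the separate, relaxed molecules of the two sides at ωB97M-V/def2-TZVP//B3LYP-D3(BJ)/def2-SVP in the gas phase came out 31.1 kcal/mol too low.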